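Which groups sit on the reacting atoms here? You can read them straight off the drawing: `C[N:5](C)/[C:8](N)=[CH:1]\[C:3](=O)O>>C[N:5](C)[C:3](=O)O.N[C:8]#[CH:1]`. Sorted by what happens to the bonds, this step stands with steps that start from one molecule, from a public data set, recomputed at one level, in which likewise a carbon-nitrogen bond forms, a carbon-carbon bond breaks, a carbon-nitrogen bond breaks and a carbon-carbon double bond becomes a triple bond. Of a structure only the changing bonds, and which of them have an atom in common, decide on membership; 10 non-hydrogen atoms is the largest member's size.

Let us go through the drawing together. What is the reactant? It is `C[N:5](C)/[C:8](N)=[CH:1]\[C:3](=O)O`, an open-chain molecule built around the carbon-carbon double bond C8-C1. C8 carries two nitrogen groups: an amino group and a dimethylamino group, attached through N5, which bears the two methyl groups. C1 carries one hydrogen and a carboxylic acid group. The carbon of that acid group is C3, and it bears a carbonyl oxygen and a hydroxyl group.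

Which bonds change? You have four to follow. N5-C8 breaks and N5-C3 forms, which moves the dimethylamino nitrogen from C8 to C3. C3-C1 breaks as well, and C8-C1 rises to a triple bond. At the saddle point, N5, C3, C1 and C8 form a ring of four atoms.

What comes out? You get two molecules. In `C[N:5](C)[C:3](=O)O` the new bond is N5-C3, and C3 now bears N5 and its two oxygens. In `N[C:8]#[CH:1]` the new feature is the triple bond, with the amino group on C8 and a hydrogen on C1.

In this class one molecule passes through the saddle point; its barriers here are measured from the minimum at the reactant end of the path, at B3LYP-D3(BJ)/def2-SVP, on that level's own geometries and harmonic frequencies, the gas ideal at 1 atm, 298.15 K. To reach a free energy of activation the electronic barrier is corrected for zero-point energy, for thermal enthalpy and, through minus the temperature times its change, for entropy. -3.9 kcal/mol: that is the correction of this step, whose barrier is 85.7 kcal/mol in electronic energy and 81.8 kcal/mol in free energy. The entropy term alone comes to -0.1 kcal/mol: a single molecule keeps its translation and nearly all its rotation on the way to the saddle point. Over 50 counted steps of the class: a median correction of -2.6 kcal/mol, -4.0 kcal/mol to -1.3 kcal/mol for four in five; this step's correction lies inside that range. With only the electronic barrier of a further step in hand: take off 2.6 kcal/mol, keep 1.4 kcal/mol as margin; at least four of five counted steps lay inside. Tried on this step: 85.7 kcal/mol with 2.6 kcal/mol taken off comes to 83.1 kcal/mol; the calculation gives 81.8 kcal/mol: 1.3 kcal/mol off, inside the margin.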